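Question: for the fragmentation `C[C@H:9](N)[CH2:7][C:5](=O)O>>C[C:9](N)=[CH2:7].O=[CH:5]O`, how high is the barrier, how long are the bonds to the migrating hydrogen at the saddle point, and where on the path does that saddle point lie?

The forecaster thought at once of the ring that the reacting atoms have to form. In the reactant `C[C@H:9](N)[CH2:7][C:5](=O)O` the hydrogen H9 sits on the methine carbon C9, which also carries the amino group and a methyl group. C9 is joined to the methylene carbon C7, and C7 is joined to the carboxyl carbon C5. In the products `[CH2:7]=[C:9](C)N` and `O=[CH:5]O` the hydrogen stands on C5. The forecaster reasoned that H9 would travel directly from C9 to C5, so that a tight ring of four atoms should result. It reasoned that a hydrogen shift across such a ring should be costly. The forecaster pictured H9 leaving with hydride character toward an electrophilic C5. It thought that the amino group could support the centre developing at C9, and that the methyl group would add to this. The forecaster judged that the carboxyl group should make C5 a good acceptor. Even so, the forecaster expected the geometry of the ring to decide the height of the barrier. For the geometry, the forecaster expected H9 roughly midway between its two carbons and somewhat closer to C9, since it thought that the cleavage of the carbon-carbon bond would trail the departure of the hydrogen. With bonds partly broken and partly formed in balance, the forecaster concluded that the transition state would be central.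

Now the calculation, starting with the geometry. The bond that holds the hydrogen in the reactant begins with a C9-H9 distance of 1.11 Å at the reactant end of the path. The optimised saddle point has a C9-H9 distance of 1.87 Å at the transition state. The forecast of 1.35 Å for C9-H9 was 0.52 Å too short. On the acceptor side, the same structure shows a C5-H9 distance of 1.28 Å. For this second distance, the forecast of 1.45 Å for C5-H9 was 0.17 Å too long. The third bond of the ring is the one between the methylene and the carboxyl carbon, and the saddle point carries a C7-C5 distance of 1.55 Å. The motion across the top belongs to a single imaginary frequency of 763i cm-1, and of the stretching of the three forming and breaking bonds in the imaginary mode, C9-H9 makes up 67%.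

The energy comes next, and a convention is needed for it: the level is ωB97M-V/def2-TZVP//B3LYP-D3(BJ)/def2-SVP in the gas phase and the energies are given in electronic energy, unless something else is named; a barrier is counted from the minimum at the reactant end of the path. The climb from the amino acid to this ring of four atoms comes out as a barrier in electronic energy above the minimum at the reactant end of the path at ωB97M-V/def2-TZVP//B3LYP-D3(BJ)/def2-SVP in the gas phase that comes to 72.1 kcal/mol. The blind forecast of 72.0 kcal/mol for the barrier in electronic energy above the minimum at the reactant end of the path at ωB97M-V/def2-TZVP//B3LYP-D3(BJ)/def2-SVP in the gas phase was 0.1 kcal/mol too low, which counts as a hit.

What remains is the place of the saddle point on the path, which is read from how far each bond has come. Throughout, the bond orders are of Wiberg's kind, in the IAO basis and the charges are IAO charges, at B3LYP-D3(BJ)/def2-SVP. For the hydrogen's old bond, C9-H9 has made 81% of its change in bond order at the transition state, and for its new one, C5-H9 has made 72% of its change in bond order. For the carbon-carbon bond, C7-C5 has made 9% of its change in bond order. Over all of them, the three forming and breaking bonds have made 54% of their change in bond order on average. As to the position, the blind forecast that the transition state would be central holds: the saddle point is central.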